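Look at the reaction as drawn, and at which groups sit on or next to the reacting atoms: `C[C@H:3]1[CH:4]=[C:2](c2cccc(Cl)c2)[CH2:9][N:7]=[N:5]1>>C/[CH:3]=[CH:4]/[C:2](c1cccc(Cl)c1)=[CH2:9].[N:7]#[N:5]`. As drawn, from left to right, this step is a retro-Diels-Alder loss of dinitrogen from a 3,6-dihydropyridazine to a diene.

What do you have on the left? One molecule, a ring of six atoms: C3, C4, C2, C9, N7 and N5, in that order around the ring. The two nitrogens, N7 and N5, are joined by a double bond, and each has one carbon neighbour in the ring. What sits on C3, the carbon bonded to N5? A methyl group, one hydrogen and C4, and C3 is drawn as a stereocentre. And on C9, the carbon bonded to N7? Two hydrogens and C2, which makes C9 a plain methylene carbon. The ring's carbon-carbon double bond is C4-C2. C4 bears one hydrogen. C2 bears the chlorophenyl group, a benzene ring with its chlorine meta to the bond to C2, and none of the bonds in that ring changes.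

Which bonds change? Two bonds break, C3-N5 and C9-N7, and these are the two links between the nitrogens and the carbon chain. N7-N5 rises to a triple bond, and the pair departs as dinitrogen. C3-C4 rises to a double bond, C2-C9 rises to a double bond, and C4-C2 drops to a single bond. What stands on the right, then? An open chain with two new carbon-carbon double bonds: C3 now bears its methyl group trans to C2 across C3-C4, and C9 is a methylene end.

Counted from the reactant at its lowest located minimum: electronic energies, gas phase, geometries from B3LYP-D3(BJ)/def2-SVP throughout. This step's barrier reads 9.0 kcal/mol at B3LYP-D3(BJ)/def2-SVP and 7.4 kcal/mol at B3LYP-D3(BJ)/def2-TZVP, a move by -1.6 kcal/mol. The 326 steps of its class computed alike show -1.7 kcal/mol in the median for that change, eight of ten between -2.0 kcal/mol and -1.2 kcal/mol: this step lies inside that span. The barrier at B3LYP-D3(BJ)/def2-SVP with the class's median added came within 0.5 kcal/mol of the barrier at B3LYP-D3(BJ)/def2-TZVP in eight of ten or more of these steps: allow for as much on a next step of the class. Held against this step: the sum, 7.3 kcal/mol, lies 0.1 kcal/mol from the barrier at B3LYP-D3(BJ)/def2-TZVP, 7.4 kcal/mol: inside the allowance.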